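`CC[S:2][O:3][CH2:6][C:7]#[C:4]c1c(F)c(F)c(F)c(F)c1F`

An ethyl group on S2, a methylene carbon, C6, on O3, and a pentafluorophenyl ring on C4: those are the groups you meet at the reacting atoms in `CC[S:2][O:3][CH2:6][C:7]#[C:4]c1c(F)c(F)c(F)c(F)c1F>>CC[S@:2](=[O:3])[C:4](c1c(F)c(F)c(F)c(F)c1F)=[C:7]=[CH2:6]`. The step drawn here, read from left to right, is a [2,3]-sigmatropic rearrangement of a propargylic sulfenate to an allenyl sulfoxide.

What is the molecule on the left? It is an open chain: S2, with its ethyl group, is singly bonded to O3, O3 to C6, and C6 to C7, and C7 is tied to C4 by a triple bond. And the molecule on the right? S2 carries three partners: the ethyl group, O3 by a double bond, and C4. The drawing fixes one configuration at S2. C4 bears S2 and the ring and is doubly bonded to C7, and C7 is doubly bonded to the terminal methylene carbon C6, which gives the allene unit C4, C7, C6.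

Which bond is new on the right? C4-S2 forms, joining the sulfur to the ring-bearing end of the former alkyne. Which one is gone? C6-O3 breaks, and O3 is left bonded to S2 alone. What happens between the atoms that were already neighbours? C7-C6 rises to a double bond, O3-S2 rises to a double bond, and C4-C7 drops from a triple to a double bond. Count the atoms these changes touch: S2, O3, C6, C7 and C4, five in all. And the ring on C4? Every one of its five free positions bears fluorine, including the two carbons flanking the one bonded to C4.

The comparison is of electronic energies in the gas phase; the two levels differ in how the energy is computed, not in the structures: the geometries are those of B3LYP-D3(BJ)/def2-SVP; by reaction energy is meant the difference between the reactant and the product, each at its lowest located minimum. This step's reaction energy is 0.8 kcal/mol at M06-2X/def2-TZVP and -2.5 kcal/mol at ωB97M-V/def2-TZVP; that is a shift of -3.3 kcal/mol; the two levels give the reaction energy opposite signs. Within the class, over 138 counted steps, the median shift is -2.6 kcal/mol and eight of ten fall between -3.4 kcal/mol and -1.9 kcal/mol; this step, not one of those counted, lies inside that span. With a further step of this class in hand, take 2.6 kcal/mol off the value at M06-2X/def2-TZVP, and the result estimates that step's reaction energy at ωB97M-V/def2-TZVP, allowing 0.8 kcal/mol, as far as that span reaches from the median; the margin tells how well the one level can stand in for the other in this class, not how accurate either is. Applied to this step, the rule turns 0.8 kcal/mol into -1.8 kcal/mol (less 2.6 kcal/mol); the calculation at ωB97M-V/def2-TZVP has -2.5 kcal/mol, a gap of 0.7 kcal/mol, inside the margin; if the 2.6 kcal/mol is left out, the gap comes to 3.3 kcal/mol.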